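In `C[N:9]=[C:7]=O.N=[C:2]=[CH2:4]>>[H]/N=[C:2]1\[N:9](C)[C:7](=O)[CH2:4]1`, C7-C4 and N9-C2 form while C4-C2 and N9-C7 drop to single bonds: how high is the barrier of this step, and what do I allow for on a next step of its kind?

What changes in this step is this: a carbon-carbon bond forms, a carbon-nitrogen bond forms, a carbon-carbon double bond becomes a single bond and a carbon-nitrogen double bond becomes a single bond; the class of this step holds steps that start from two molecules, taken from a public data set and computed anew, that share one pattern of such changes with it. Of a structure only the changing bonds, and which of them have an atom in common, decide on membership; 10 non-hydrogen atoms is the largest member's size.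

Let us take the two molecules in turn. Methyl isocyanate carries its methyl group on N9, and C7 stands between N9 and an oxygen atom, with a double bond on each side of C7. The other partner is the parent ketenimine: C2 stands between the methylene carbon C4 and a nitrogen atom that bears one hydrogen, again with a double bond on each side. Four atoms carry the change, N9 and C7 from the isocyanate, C2 and C4 from the ketenimine. The methylene end of the ketenimine meets the carbon of the isocyanate, and the nitrogen of the isocyanate meets the carbon that stands between the two double bonds of the ketenimine.

What is new in the product is a four-membered ring. N9 bears the methyl group and is bonded to both C2 and C7 in that ring; C7 is a ring carbonyl carbon; C4 is a ring methylene between C7 and C2; and C2 bears the imine nitrogen outside the ring.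

On geometries from B3LYP-D3(BJ)/def2-SVP throughout: electronic energies in the gas phase, with barriers from the separated molecules. Between M06-2X/def2-TZVP and ωB97M-V/def2-TZVP this step's barrier moves by -1.5 kcal/mol: from 26.5 kcal/mol to 25.0 kcal/mol. The 85 steps of its class computed alike show -1.0 kcal/mol in the median for that change, eight of ten between -2.0 kcal/mol and -0.4 kcal/mol: this step lies inside that span. The barrier at M06-2X/def2-TZVP with the class's median added came within 1.0 kcal/mol of the barrier at ωB97M-V/def2-TZVP in eight of ten or more of these steps: allow for as much on a next step of the class. This step's own barriers, 26.5 kcal/mol at M06-2X/def2-TZVP and 25.0 kcal/mol at ωB97M-V/def2-TZVP, differ by 1.5 kcal/mol; adding the median gives 25.5 kcal/mol and leaves 0.5 kcal/mol: within the allowance. This step is itself among the 85 steps counted.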